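I start with the drawings. Two dienes, `[CH2:5]=[CH:7]/[CH:2]=[CH:1]/C` and `[CH2:5]=[CH:7]/[CH:2]=[CH:1]/C(F)(F)F`, each meet the same anhydride, `O=C1[CH:9]=[CH:4]C(=O)O1`. The dienes differ in one group, methyl or trifluoromethyl, and that group stands on C1. C1 is a reacting atom: it is the diene terminus that bonds to C4. The other terminus, C5, is a methylene end and bonds to C9. C4 and C9 are the two alkene carbons of the anhydride, and each carries a carbonyl group. Two bonds form: C5-C9 and C1-C4. The reacting atoms form a ring of six atoms, and both members take the endo path. I commit to this much: the change sits directly on an atom that gains a bond.

What would that group do to the barrier? The forecaster reasoned that the diene would supply electron density and that the anhydride would accept it. It reasoned that the barrier should fall as the diene grows richer in electrons. The forecaster expected the methyl group to push the diene's highest filled orbital up. It thought that the trifluoromethyl group would pull density out of the diene and widen the gap to the anhydride's acceptor orbital. The forecaster expected some added repulsion between the trifluoromethyl group and the carbonyl oxygens. The forecaster concluded that the methyl member would have the lower barrier, and it guessed a size for the gap.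

Unless something else is named, an energy here is an electronic energy at ωB97M-V/def2-TZVP on geometries from B3LYP-D3(BJ)/def2-SVP in the gas phase, and a barrier is counted from the separated molecules. On the order of the two barriers, the blind forecast that the methyl member would have the lower barrier holds: the barrier in electronic energy above the separated molecules at ωB97M-V/def2-TZVP//B3LYP-D3(BJ)/def2-SVP in the gas phase for the trifluoromethyl member, 15.4 kcal/mol, is higher than that for the methyl member, 11.1 kcal/mol. From one member to the other, the barrier in electronic energy above the separated molecules at ωB97M-V/def2-TZVP//B3LYP-D3(BJ)/def2-SVP in the gas phase of the trifluoromethyl member lies 4.3 kcal/mol above that of the methyl member. The blind forecast of 5.0 kcal/mol for the gap by which the methyl member would lie below the other, both barriers taken in electronic energy above the separated molecules at ωB97M-V/def2-TZVP//B3LYP-D3(BJ)/def2-SVP in the gas phase, came out 0.7 kcal/mol too large, which counts as a hit.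

Now I go to the transition states. The bond orders are of Wiberg's kind, in the IAO basis and the charges are IAO charges, at B3LYP-D3(BJ)/def2-SVP. I begin at C1, the atom that carries the group. The calculation finds that the charge on C1 at the transition state of the methyl member, -0.06 e, is more positive than that at the transition state of the trifluoromethyl member, -0.16 e. Next comes C4, the atom that C1 is bonding to. C4 carries a charge of -0.22 e on C4 at the transition state of the methyl member, against a charge of -0.20 e on C4 at the transition state of the trifluoromethyl member.

How evenly do the two new bonds develop? In the calculation, the synchronicity at the transition state of the trifluoromethyl member, 0.96, is larger than that at the transition state of the methyl member, 0.90. Bond by bond, C5-C9 and C1-C4 are about equally far along at the transition state of the trifluoromethyl member.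

Now the other end of the diene and the overall progress. The two members are about the same in the mean share of their change in bond order that the two forming bonds have made, the charge on C5 and the charge on C9, all at the transition state. As for the position on the path, the transition state is early in both members.

Where does the step end? Computed from the relaxed molecules, the reaction energy in electronic energy between the separate, relaxed molecules of the two sides at ωB97M-V/def2-TZVP//B3LYP-D3(BJ)/def2-SVP in the gas phase for the methyl member, -45.3 kcal/mol, is lower than that for the trifluoromethyl member, -43.9 kcal/mol.

I check the barriers once again. The barrier in electronic energy above the separated molecules at B3LYP-D3(BJ)/def2-SVP in the gas phase for the methyl member, 4.1 kcal/mol, is lower than that for the trifluoromethyl member, 7.5 kcal/mol.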